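`[Pd:1]([C@H:3](C(OC)=O)[CH2:6]c1c(OCC(Nc2cc(ccc2)C(OCCC)=O)=O)cccc1)(<-[C:5]1N(C=CN1c1c(C)cc(cc1C)C)c1c(cc(cc1C)C)C)[Br:2]`

The C3-C6 bond, the ester on C3 and the aryl ring on C6 stay in place across this step, as do the carbene and the bromide on the metal. The step is drawn here: `[Pd:1]([C@H:3](C(OC)=O)[CH2:6]c1c(OCC(Nc2cc(ccc2)C(OCCC)=O)=O)cccc1)(<-[C:5]1N(C=CN1c1c(C)cc(cc1C)C)c1c(cc(cc1C)C)C)[Br:2]>>[PdH:1]<-1(<-[CH:6](=[CH:3]1C(OC)=O)c1c(OCC(=O)Nc2cc(ccc2)C(=O)OCCC)cccc1)([Br:2])<-[C:5]1N(c2c(C)cc(cc2C)C)C=CN1c1c(C)cc(C)cc1C`. What happens here is the loss of a beta hydrogen from a palladium alkyl to the metal. At the start Pd1 bears a dimesityl imidazolylidene carbene and bromide. OrbMol v2 (a neural network potential) supplied both geometries and energies. By the drawing, Pd1-H6 forms, and C6-H6 breaks; C6 joins Pd1 as part of the bound alkene. At the start H6 and C6 are held by Pd1 in an agostic contact, which the drawing omits. Arrows mark ligand atoms that lend electrons to the metal, and neighbouring carbons with arrows are held side-on as one unit. The aryl ring on C6 carries an ether arm that leads through an amide to a second aryl ring with a propyl ester. On Pd1, C3 lies opposite C5 at the start and the former H6 opposite Br2 at the end; forms with the ligands rearranged were not computed. At the end the two groups on the bound alkene stand on opposite sides of the double bond.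

A forecast was made beforehand from the drawing, the type of step and a note on the start, with no number at hand. The forecaster reasoned that the carbon-hydrogen bond was already stretched and aimed at the metal, leaving little reorganisation and only a slide of H6 from C6 onto Pd1, and took the barrier to be small. Placing C3 opposite the strongly donating carbene seemed uncomfortable for an alkyl, even one softened by the ester, while bromide opposite H6 seemed a weak partner that favoured a developing hydride. The forecaster judged the electron-poor alkene a good acceptor of electrons from the electron-rich metal, though its substituents and the mesityl groups were thought to loosen its hold. The aryl group on C6 was credited with stabilising the forming alkene, and the amide arm was set aside as remote. On balance the agostic alkyl was still thought to be somewhat preferred, which put the final form a little uphill. That profile led the forecaster to place the saddle point late, with the new metal-hydrogen contact almost complete and the old carbon-hydrogen bond well stretched.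

OrbMol v2 approximates ωB97M-V/def2-TZVPD; a small network trained at this level on similar steps corrected the electronic energies. The electronic energies contain no zero-point energy, while a hydrogen moves in this step. Counting starts at the starting form, with gas-phase electronic energy, except where stated. The calculation returns a barrier that comes to 1.7 kcal/mol in electronic energy. The barrier comes from a single starting conformer. The guess of 6.0 kcal/mol for the barrier in electronic energy came out 4.3 kcal/mol too high. Counted from the start, the final form is 3.9 kcal/mol lower in electronic energy. The guess of 3.0 kcal/mol for end minus start in electronic energy came out 6.9 kcal/mol too high. One barrier of the step, forward or back, is near the error of the method. Thermal correction leaves a barrier of 1.1 kcal/mol in free energy (298 K, one atmosphere, low modes after Grimme). The free energy of the step at 298 K comes to -3.4 kcal/mol. Thermal terms were taken from the potential without the correction.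

The geometries begin with H6, the atom in motion. In the starting form C6-H6 is 1.24 Å, at the top of the barrier 1.65 Å. For C6-H6 in the transition structure the forecast was 1.45 Å, 0.20 Å too short. Pd1-H6 is 1.56 Å at the top of the barrier and 1.53 Å in the final form. The guess of 1.60 Å for Pd1-H6 at the transition state lay 0.04 Å too long. Pd1-C6 goes from 2.26 Å in the starting form to 2.22 Å at the top of the barrier. The carbon pair that becomes the alkene follows. Pd1-C3 moves from 2.05 Å through 2.12 Å at the top of the barrier to 2.24 Å. C3-C6 moves from 1.47 Å through 1.41 Å at the top of the barrier to 1.37 Å. The ligands that stay on the metal take part as well. At the top of the barrier Pd1-Br2 measures 2.50 Å; it is 2.44 Å in the starting form and 2.56 Å in the final form. At the top of the barrier Pd1-C5 measures 2.03 Å; it is 2.05 Å in the starting form and 1.99 Å in the final form. The angle C5-Pd1-H6 goes from 89° at the top of the barrier to 80° in the final form.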